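The bonds of this step change in a ring of five atoms at the transition state, which is exo, and the reaction as drawn is `C=CC[N+:7](=[CH2:6])[O-:4].CC(=O)N[CH:5]=[CH2:1]>>C=CC[N:7]1[CH2:6][C@H:5](NC(C)=O)[CH2:1][O:4]1`. Take the left side. One partner is a nitrone: the nitrogen N7 carries a formal plus charge, is double-bonded to the methylene carbon C6 and single-bonded to the oxygen O4, and O4 carries a formal minus charge. N7 also bears an allyl group, whose carbon-carbon double bond stands unchanged on the right side. The other partner is a vinyl amide: C5 is bonded to the nitrogen of an acetamide group and double-bonded to the methylene carbon C1.

Now the right side. Walk around the new ring: N7 is bonded to O4 and to C6, C6 to C5, C5 to C1, and C1 to O4, five ring atoms, an isoxazolidine. Two bonds have to form to get there, C6-C5 and O4-C1, and they form in the same step. C6-N7 drops to a single bond, and C5-C1 drops to a single bond. N7-O4 is drawn single on both sides. The two ends of the vinyl group are told apart by what each one meets: the methylene end C1 is joined to O4, and C5, the carbon with the amide nitrogen, is joined to C6. So the acetamide group stands on the ring carbon flanked by two methylene carbons, C6 and C1, and the carbon bonded to O4 carries two hydrogens. C5 is a stereocentre in the product as drawn, with a single configuration written. The product carries no formal charges: N7 is a neutral ring nitrogen that keeps the allyl group, and O4 a neutral ring oxygen. The acetamide group passes through the step unchanged as drawn, its carbonyl and its N-H bond included.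

No structure was relaxed in a solvent: each number there rests on single points at the gas-phase geometries and is set against the gas phase; energies are electronic, at B3LYP-D3(BJ)/def2-SVP, the barrier counted from the complex of the two partners; 0.5 kcal/mol or less counts as about the same. The calculation gives the cycloaddition a barrier of 24.2 kcal/mol in the gas phase. With the conductor-like model, acetonitrile lowers the barrier by 0.2 kcal/mol; toluene lowers it by 0.1 kcal/mol: both count as about the same as in the gas phase. With SMD, acetonitrile lowers the barrier by 0.2 kcal/mol; toluene raises it by 0.2 kcal/mol: both count as about the same as in the gas phase. Which of the two continuum models is used, the conductor-like one or SMD, moves the barrier by no more than 0.5 kcal/mol for either solvent. Charges are IAO charges. The labelled atoms are O4, N7 and C6 of the nitrone and C5 and C1 of the vinyl amide; C6-C5 and O4-C1 form, and C6-N7 and C5-C1 drop to single bonds. Signs aside, the labelled atoms bear 0.34 e less charge at the transition state than at the reactant end of the path. In every 100 steps computed alike whose labelled atoms bear over 0.10 e less charge, signs aside, at the transition state, acetonitrile in the conductor-like model lowers the barrier in 31, raises it in 33 and leaves it about the same in 36: this step belongs to the 36 with about the same barrier; in SMD acetonitrile leaves this step's barrier about the same.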